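`c1ccc(Oc2cc[c:1]([N:6]=[N+:4]=[N-:3])[n:7]c2)cc1`

Notes on this azide. C1 carries the azide chain, N7, the pyridine nitrogen, is its ring neighbour, and the phenoxy group stands para to C1. As drawn: `c1ccc(Oc2cc[c:1]([N:6]=[N+:4]=[N-:3])[n:7]c2)cc1>>c1ccc(Oc2cc[c:1]3[n:6][n:4][n:3][n:7]3c2)cc1`.

As drawn, from left to right, this step is an azide-tetrazole ring closure.

The reactant is a pyridine ring with two substituents. The azide chain runs from C1 through N6 and N4 out to N3. N6 is the nitrogen attached to the ring, N4 is the middle nitrogen with the formal positive charge, and N3 is the end nitrogen with the formal negative charge. C1 bears no hydrogen: it is bonded to N6, to N7 and to a ring carbon that bears a hydrogen. N7 bears neither a substituent nor a hydrogen. Its other ring neighbour is a carbon with a hydrogen, and next to that comes the carbon bearing the phenoxy group. The phenoxy oxygen links the pyridine ring to an unsubstituted phenyl ring, and no bond at that group changes in this step.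

One bond forms, N7-N3, and no bond breaks as drawn. C1-N6, a single bond in the reactant, gains double-bond character. N4-N3 lies in the azide chain in the reactant and in the new ring in the product. The product has a new five-membered ring of C1, N6, N4, N3 and N7, fused to the pyridine ring at C1 and N7. N7 now bears N3, and the product carries no formal charges.

Counted from the reactant at its lowest located minimum: electronic energies, gas phase, geometries from B3LYP-D3(BJ)/def2-SVP throughout. This step's barrier is 21.8 kcal/mol at B3LYP/def2-SVP and 21.2 kcal/mol at B3LYP-D3(BJ)/def2-SVP: it moves by -0.6 kcal/mol. That move has a median of -0.6 kcal/mol in its class (355 steps computed alike) and runs from -1.0 kcal/mol to -0.5 kcal/mol in eight of ten: this step lies inside that span. For a next step of this class computed alike: add the class's median to the barrier at B3LYP/def2-SVP and allow for 0.4 kcal/mol: so near the sum came to the barrier at B3LYP-D3(BJ)/def2-SVP in eight of ten or more of these steps. Tried on this step: 21.2 kcal/mol expected, 21.2 kcal/mol found at B3LYP-D3(BJ)/def2-SVP: off by 0.0 kcal/mol, inside the allowance.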